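Bonds to make and break, straight from the drawing: `C[S@@:8](=O)[O:6][CH2:5][C:2](C1CC1)=[CH2:9]>>C[S@:8](=O)([CH2:9][C:2](C1CC1)=[CH2:5])=[O:6]`. As drawn, from left to right, this step is a [2,3] rearrangement of an allyl sulfinate to an allyl sulfone. C9-S8 forms and C5-O6 breaks. In the reactant, S8 is a sulfur carrying a methyl group, a doubly bonded oxygen with no label, and O6, and it is drawn as a stereocentre. O6 links S8 to the methylene carbon C5. C5 is bonded to C2, and C2 carries a cyclopropyl group and a double bond to the terminal methylene carbon C9. In the product, S8 bears four groups: the methyl group, two doubly bonded oxygens and the methylene carbon C9. O6-S8 rises to a double bond. C9-C2 drops to a single bond. C2-C5 rises to a double bond. C5 is now the terminal methylene carbon of the alkene, and O6 has no bond to carbon. At the saddle point, the reacting atoms S8, O6, C5, C2 and C9 form a ring of five atoms. Every barrier is taken from the reactant at its lowest located minimum; every structure stays as optimised in the gas phase; a solvent model changes the energy alone; one level serves throughout, B3LYP-D3(BJ)/def2-SVP, and the energies are electronic. For this step a barrier of 36.0 kcal/mol in the gas phase stands beside one of 33.0 kcal/mol in a conductor-like polarizable continuum model of acetonitrile, a shift of -3.0 kcal/mol with the change of medium. Looking at all 96 counted steps of this class, this change of medium moves the barrier by -3.2 kcal/mol in the median; -4.4 kcal/mol to -2.5 kcal/mol covers eight of ten steps; this step is one of the counted; it lies within that span. As for a further step of this class, take 3.2 kcal/mol off its barrier in the gas phase to estimate the one in the conductor-like model of acetonitrile; the margin that goes with the estimate is 1.2 kcal/mol, the span's greatest distance from the median; the margin takes up the spread of the shift: how near a continuum model comes to a real solvent is another matter. On the present step 36.0 kcal/mol less 3.2 kcal/mol comes out at 32.8 kcal/mol; computed in the conductor-like model of acetonitrile, the barrier is 33.0 kcal/mol, and that leaves 0.2 kcal/mol, inside the margin; the barrier in the gas phase, left as it is, lies 3.0 kcal/mol from the value computed in the conductor-like model of acetonitrile.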